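`C[N:6]1C[C:4]1(O)[CH:2]=[C:9]=[NH:7]`

Look at the ring of four atoms in which the bonds change at the saddle point: N6, C4, C2 and C9. You find all four in the labelled reactant, `C[N:6]1C[C:4]1(O)[CH:2]=[C:9]=[NH:7]`. N6 carries a methyl group and sits in a three-membered ring beside C4, and C4 bears the hydroxyl group. From C4 a chain runs outward through C2 and C9 to N7, with two cumulated double bonds.

What has to happen to reach `[H]/[N:7]=[C:9]1/[CH:2]=[C:4](O)C[N:6]1C`? Read it off the two drawings. N6-C4 breaks, which opens the three-membered ring. N6-C9 forms, and a five-membered ring appears in the product. C4-C2 rises to a double bond, and C9-C2 drops to a single bond. N7 stays outside the new ring, still doubly bonded to C9 in the drawing. So N6 moves from one end of the three-carbon unit to the other, and the hydroxyl group ends on a ring double bond.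

Now the questions you take to the calculation. How high is the climb to that four-atom saddle point? And how much does the answer move when you change the level of theory while keeping the structures you already have? You need a convention before any energy: barriers are counted from the minimum at the reactant end of the path; unless something else is named they are given in electronic energy, in the gas phase, at B3LYP-D3(BJ)/def2-SVP. That is also the level at which the saddle point and the minima on either side of it were optimised; the other levels are single points on those structures.

Start with the geometry's own level, for which the calculation gives a 27.6 kcal/mol barrier in electronic energy above the minimum at the reactant end of the path at B3LYP-D3(BJ)/def2-SVP in the gas phase. Where does the path end? The calculation gives a reaction energy of -49.2 kcal/mol in electronic energy between the minima at the two ends of the path at B3LYP-D3(BJ)/def2-SVP in the gas phase.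

Next, keep functional and basis set and switch off the dispersion term. For the step you then obtain a 29.0 kcal/mol barrier in electronic energy above the minimum at the reactant end of the path at B3LYP/def2-SVP//B3LYP-D3(BJ)/def2-SVP in the gas phase. Seen from the other side, at B3LYP-D3(BJ)/def2-SVP, in electronic energy, the D3(BJ) dispersion term lowers the barrier, counted from the minimum at the reactant end of the path, by 1.4 kcal/mol. For the whole step the calculation gives a reaction energy of -48.1 kcal/mol in electronic energy between the minima at the two ends of the path at B3LYP/def2-SVP//B3LYP-D3(BJ)/def2-SVP in the gas phase.

Finally, change both the functional and the basis set. The calculation then gives a 31.5 kcal/mol barrier in electronic energy above the minimum at the reactant end of the path at M06-2X/def2-TZVP//B3LYP-D3(BJ)/def2-SVP in the gas phase, and for the whole step a reaction energy of -43.9 kcal/mol in electronic energy between the minima at the two ends of the path at M06-2X/def2-TZVP//B3LYP-D3(BJ)/def2-SVP in the gas phase. What is the shift against the geometry's own level? By the calculation, going from B3LYP-D3(BJ)/def2-SVP to M06-2X/def2-TZVP//B3LYP-D3(BJ)/def2-SVP, in electronic energy in the gas phase, raises the barrier, counted from the minimum at the reactant end of the path, by 3.8 kcal/mol.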